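Two bonds change as drawn in `O[c:7]1[nH]c[c:2]([NH2:9])[cH:3]1>>O[C+:7]1NC=[C:2]([NH-:9])[CH2:3]1`: C3-H9 forms and N9-H9 breaks. The reactant is a five-membered ring of four carbons and one nitrogen that bears a hydroxyl group on one carbon beside the ring nitrogen and an amino group on a carbon two positions away. One hydrogen of the amino group passes to the ring carbon that lies between these two substituted carbons. The product is drawn with a negative formal charge on the exocyclic nitrogen, a positive formal charge on the hydroxyl-bearing carbon, and a methylene group between them.

Atom by atom, the IAO charge, at B3LYP-D3(BJ)/def2-SVP, in e at the reactant end of the path, then at the transition state, then at the product end: N9 -0.50, -0.57, -0.54; H9 0.24, 0.26, 0.16; C3 -0.33, -0.44, -0.30; C7 0.27, 0.33, 0.26; C2 0.08, 0.15, 0.15.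

C3 is the ring carbon that receives the hydrogen; in the reactant it carries one hydrogen of its own and sits between the amino-bearing carbon C2 and the hydroxyl-bearing carbon C7. In the calculation, of the three places it is at the transition state that C3 is most negative: 0.11 e beyond the reactant end of the path, 0.14 e beyond the product end. The labelled set comprises the amino nitrogen, the migrating hydrogen and the three adjacent ring carbons, and summed without regard to sign, the charge on the named atoms is larger at the transition state than at either end of the path.

The Wiberg bond orders (IAO basis, at B3LYP-D3(BJ)/def2-SVP) of the bonds that change, at the same three places in the same order: C3-H9 0.00, 0.47, 0.93; N9-H9 0.92, 0.38, 0.02; N9-C2 1.11, 1.42, 1.71; C7-C3 1.47, 1.15, 1.02.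

The hydrogen H9 is held between the exocyclic nitrogen N9 and the ring carbon C3 at the transition state, with C2 joining these two atoms. Over the bonds that form or break (C3-H9 and N9-H9), and not over those that only change their order, the synchronicity at the transition state comes to 0.92; at 1 all of them would have gone through the same share of their change in bond order.

The transfer of H9 from the amino group to the ring carbon across C2 passes over a single saddle point, and for it the calculation gives a barrier in electronic energy above the minimum at the reactant end of the path at ωB97M-V/def2-TZVP//B3LYP-D3(BJ)/def2-SVP in the gas phase that comes to 87.0 kcal/mol.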